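Take the diene `CS/[CH:4]=[CH:5]/[CH:8]=[CH2:7]` and the aldehyde `FC(F)[CH:1]=[O:3]`. All the paths here start from this same pair, and all of them end in a six-membered ring that holds one oxygen. The methylthio group stands on C4 and the methylene end of the diene is C7. The aldehyde brings its carbonyl, C1 and O3, with the difluoromethyl group on C1.

What differs is which end of the diene meets which end of the carbonyl. On the ortho paths, drawn as `CS/[CH:4]=[CH:5]/[CH:8]=[CH2:7].FC(F)[CH:1]=[O:3]>>CS[C@H:4]1[CH:5]=[CH:8][CH2:7][O:3][C@@H:1]1C(F)F`, C4-C1 forms and C7-O3 forms. On the meta paths, drawn as `CS/[CH:4]=[CH:5]/[CH:8]=[CH2:7].FC(F)[CH:1]=[O:3]>>CS[C@H:4]1[CH:5]=[CH:8][CH2:7][C@H:1](C(F)F)[O:3]1`, C7-C1 forms and C4-O3 forms. Each ortho product has C1 bonded straight to C4, so the two substituted carbons stand next to each other in the ring. Each meta product has O3 between them. On every path C5-C8 rises to a double bond, C4-C5 and C8-C7 drop to single bonds, and C1-O3 drops to a single bond.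

Each pairing then comes in two forms, exo and endo, and each form has its own product: `CS[C@H]1C=CCO[C@@H]1C(F)F` for exo ortho, `CS[C@H]1C=CC[C@H](C(F)F)O1` for exo meta, `CS[C@@H]1C=CC[C@H](C(F)F)O1` for endo meta and `CS[C@@H]1C=CCO[C@@H]1C(F)F` for endo ortho. Four paths, then, from one pair of molecules.

Which pairing of ends comes with which barrier, and does exo or endo change the answer? How long are the two new bonds at each transition state? What goes with the barrier across the four?

The reacting atoms form a ring of six atoms at all four transition states. Start with the exo ortho path, where the optimised structure has lengths of 2.15 Å for C4-C1 and 1.97 Å for C7-O3 at the transition state of the exo ortho path. The exo meta path comes to lengths of 1.97 Å for C7-C1 and 2.25 Å for C4-O3 at the transition state of the exo meta path. The endo meta path shows lengths of 1.93 Å for C7-C1 and 2.30 Å for C4-O3 at the transition state of the endo meta path. The endo ortho path has lengths of 2.09 Å for C4-C1 and 1.97 Å for C7-O3 at the transition state of the endo ortho path.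

How high are the four barriers? Unless something else is named, an energy here is an electronic energy at ωB97M-V/def2-TZVP on geometries from B3LYP-D3(BJ)/def2-SVP in the gas phase and a barrier is counted from the separated molecules. The calculation lines the four paths up in rising order of the barrier in electronic energy above the separated molecules at ωB97M-V/def2-TZVP//B3LYP-D3(BJ)/def2-SVP in the gas phase: the endo meta path, 13.2 kcal/mol, and the exo meta path, 13.5 kcal/mol, about the same; the endo ortho path, 21.9 kcal/mol, and the exo ortho path, 22.9 kcal/mol, about the same. Within the meta pair, the barrier in electronic energy above the separated molecules at ωB97M-V/def2-TZVP//B3LYP-D3(BJ)/def2-SVP in the gas phase of the endo meta path and that of the exo meta path lie 0.3 kcal/mol apart, which counts as about the same. The endo meta path and the exo meta path lie too close to name a winner. Set against the endo ortho path, the barrier in electronic energy above the separated molecules at ωB97M-V/def2-TZVP//B3LYP-D3(BJ)/def2-SVP in the gas phase of the endo meta path lies 8.7 kcal/mol below that of the endo ortho path. Set against the exo ortho path, the barrier in electronic energy above the separated molecules at ωB97M-V/def2-TZVP//B3LYP-D3(BJ)/def2-SVP in the gas phase of the endo meta path lies 9.7 kcal/mol below that of the exo ortho path.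

Now the transition states themselves. By bond order is meant the Wiberg bond order in the IAO basis, by charge the IAO charge, at B3LYP-D3(BJ)/def2-SVP. How far along the path does each one stand? The transition state of the exo ortho path is central, and the transition state of the endo ortho path is central. Turning to the meta pair, the transition state of the exo meta path is early, and the transition state of the endo meta path is early. Which new bond has come further on those two paths? At the transition state of the exo meta path, C4-O3 is less advanced than C7-C1, and C7-C1 is further along than C4-O3 at the transition state of the endo meta path.

The ends of the diene carry charge at these structures. The exo ortho path has -0.26 e on C4 at the transition state of the exo ortho path and -0.12 e on C7. The exo meta path has -0.31 e on C7 at the transition state of the exo meta path and -0.14 e on C4. The endo meta path has -0.29 e on C7 at the transition state of the endo meta path and -0.15 e on C4. The endo ortho path has -0.25 e on C4 at the transition state of the endo ortho path and -0.12 e on C7.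

At the carbonyl carbon the computed charges run in rising order of the charge on C1 at the transition state: the exo ortho path, 0.09 e, and the endo ortho path, 0.10 e, about the same; the exo meta path, 0.13 e, and the endo meta path, 0.14 e, about the same. Does the charge on C1 go along with the barrier? Among the four paths, in every pair that differs in both, the lower barrier in electronic energy above the separated molecules at ωB97M-V/def2-TZVP//B3LYP-D3(BJ)/def2-SVP in the gas phase goes with the more positive charge on C1 at the transition state. At the carbonyl oxygen the computed charges run in rising order of the charge on O3 at the transition state: the endo meta path, -0.51 e, and the exo meta path, -0.50 e, about the same; the endo ortho path, -0.43 e, and the exo ortho path, -0.41 e, about the same. Does the charge on O3 go along with the barrier? Among the four paths, in every pair that differs in both, the lower barrier in electronic energy above the separated molecules at ωB97M-V/def2-TZVP//B3LYP-D3(BJ)/def2-SVP in the gas phase goes with the more negative charge on O3 at the transition state. Now the four products. For these the calculation runs in rising order of the reaction energy in electronic energy between the separate, relaxed molecules of the two sides at ωB97M-V/def2-TZVP//B3LYP-D3(BJ)/def2-SVP in the gas phase: the exo meta path, -36.4 kcal/mol; the endo meta path, -34.3 kcal/mol; the endo ortho path, -33.1 kcal/mol; the exo ortho path, -30.6 kcal/mol. Does the reaction energy go along with the barrier here? Among the four paths, in every pair that differs in both, the lower barrier in electronic energy above the separated molecules at ωB97M-V/def2-TZVP//B3LYP-D3(BJ)/def2-SVP in the gas phase goes with the lower reaction energy between the separate, relaxed molecules of the two sides.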